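`F[C:5]1=[CH:3][CH:7]=[CH:8][CH2:2][S:6]1>>F[C:5](/[CH:3]=[CH:7]\[CH:8]=[CH2:2])=[S:6]`

`COC(=O)[C:5]1=[CH:3][CH:7]=[CH:8][CH2:2][S:6]1>>COC(=O)[C:5](/[CH:3]=[CH:7]\[CH:8]=[CH2:2])=[S:6]`

Read from left to right, both reactions drawn here are of one class: each is a six-electron ring opening of a 2H-thiopyran, in which the bond from sulfur to the saturated ring carbon breaks, to an open-chain thiocarbonyl compound with a cis middle double bond.

What stays the same in both reactions is the ring and the way it comes open. The fluoro member and the methoxycarbonyl member each start from a six-membered ring of one sulfur and five carbons. Going round from sulfur, S6 is bonded to C5, C5 is double-bonded to C3, C3 is bonded to C7, C7 is double-bonded to C8, C8 is bonded to C2, and C2, a methylene carbon, closes the ring back to S6. One bond breaks, S6-C2, and no bond forms between new partners. The rest is a shift of the double bonds: S6-C5, C7-C3 and C2-C8 each rise to a double bond, while C3-C5 and C8-C7 each drop to a single bond. The one thing changed is the group on C5: a fluorine atom in the fluoro member, and a methoxycarbonyl group, attached through its carbonyl carbon, in the methoxycarbonyl member. That group sits on a reacting atom: C5 is the ring neighbour of S6, and S6 is one end of the breaking bond. Each product is an open chain, with S6 as a thiocarbonyl sulfur on C5 and a methylene end at C2.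

Each structure is optimised at B3LYP-D3(BJ)/def2-SVP, and the harmonic frequencies are computed on it at the same level; which barrier is the lower is said only for gaps over 1.0 kcal/mol; all barriers here come from one level, B3LYP-D3(BJ)/def2-SVP, in the gas phase; either member's barrier starts from the reactant at its lowest located minimum; 298.15 K and 1 atm, ideal gas, are the conditions of the free energies.

The fluoro member's barrier stands at 20.8 kcal/mol and the methoxycarbonyl member's at 28.5 kcal/mol in electronic energy, a gap of 7.7 kcal/mol with the fluoro member as the lower.

In free energy one finds a barrier of 19.5 kcal/mol for the fluoro member and of 26.8 kcal/mol for the methoxycarbonyl member, a gap of 7.3 kcal/mol with the fluoro member as the lower.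

Going from electronic energy to free energy, the barrier of the fluoro member moves by -1.3 kcal/mol, that of the methoxycarbonyl member by -1.7 kcal/mol; with its sign, as the methoxycarbonyl member's barrier less the fluoro member's, the gap reads +7.7 kcal/mol and then +7.3 kcal/mol: a move of 0.4 kcal/mol.

Over 263 counted pairs, made of 242 reactions of this class, 1.6 kcal/mol is the median size of a barrier's move and 0.2 kcal/mol that of a gap's; eight of ten gaps move by 0.7 kcal/mol or less; 160 of the pairs have a gap that is called in electronic energy: in free energy the order is kept in 150 of these, turned round in none and too close to call in 10; this pair is among those counted.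

When a further pair of the class is taken up, take the gap in electronic energy as the estimate of the gap in free energy, usually to within 0.7 kcal/mol; a barrier by itself moves by 1.6 kcal/mol in the median, at least twice as far as a gap (0.2 kcal/mol); these numbers are on the change of the kind of energy alone, not on how true the harmonic treatment is.

With 0.4 kcal/mol, the move of this pair's gap lies within the 0.7 kcal/mol that eight of ten keep; the fluoro member has the lower barrier in electronic energy and in free energy alike: the order holds.

How often such an estimate holds was counted on some computed cases of the class; for further cases it may hold less often.

Outside that comparison, on the same geometries, the more reliable ωB97M-V/def2-TZVP gives electronic barriers of 28.3 kcal/mol for the fluoro member and 35.8 kcal/mol for the methoxycarbonyl member.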